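The forecaster thought of a long, fairly weak bond on seeing these two structures: `N#CC[C:7]1=[CH:9][CH:5]=[CH:3][CH2:4][S:6]1>>N#CC[C:7](/[CH:9]=[CH:5]\[CH:3]=[CH2:4])=[S:6]`.

As drawn, from left to right, this step is a six-electron ring opening of a 2H-thiopyran, in which the bond from sulfur to the saturated ring carbon breaks, to an open-chain thiocarbonyl compound with a cis middle double bond.

Let us take this slowly and read the drawing together. The ring on the left has six atoms. Going round it we meet S6, C7, C9, C5, C3 and C4. C7 carries a methylene group with the cyano group on it, and C4 is the saturated carbon, joined to S6. On the right the ring is gone. S6-C4 breaks. S6-C7 rises to a double bond, and so do C4-C3 and C5-C9. C3-C5 drops to a single bond, and so does C9-C7.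

Now we follow the forecaster's reasoning on the board. The forecaster reasoned that a carbon-sulfur single bond is long and fairly weak, and that sulfur is polarizable. The forecaster argued that stretching S6-C4 should therefore cost less than stretching the carbon-oxygen bond of the oxygen analogue. It reasoned that this would lower the barrier relative to a pure hydrocarbon opening. The forecaster judged that the thiocarbonyl group on the right would have a rather weak pi bond, so the open form should enjoy no strong preference. The forecaster concluded that neither side would be strongly preferred, which should leave the transition state central between reactant and product. The forecaster inferred a figure for the barrier from the weak bond breaking and the balanced ends. The forecaster expected S6-C4 to be stretched beyond a normal single-bond length at the transition state, and it guessed a definite distance.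

We turn to the calculation. Along the path the bonds change in one stage. We begin with the bond that breaks. The optimised structures have S6-C4 measuring 1.83 Å at the reactant end of the path, then S6-C4 measuring 2.61 Å at the transition state. The forecast of 2.25 Å for S6-C4 came out 0.36 Å too short.

Next comes the energy of the step. Before any energy goes on the board, a word on how to read it: unless the sentence names something else, read every energy as electronic energy at ωB97M-V/def2-TZVP on geometries from B3LYP-D3(BJ)/def2-SVP in the gas phase and every barrier as measured from the minimum at the reactant end of the path. The two ends of the path are set apart by a reaction energy of 27.5 kcal/mol in electronic energy between the minima at the two ends of the path at ωB97M-V/def2-TZVP//B3LYP-D3(BJ)/def2-SVP in the gas phase. At this level the ring is more strongly preferred than the forecaster's guess of balanced ends allowed. For the climb itself, the calculation has a barrier that comes to 33.9 kcal/mol in electronic energy above the minimum at the reactant end of the path at ωB97M-V/def2-TZVP//B3LYP-D3(BJ)/def2-SVP in the gas phase. The blind forecast of 27.0 kcal/mol for the barrier in electronic energy above the minimum at the reactant end of the path at ωB97M-V/def2-TZVP//B3LYP-D3(BJ)/def2-SVP in the gas phase came out 6.9 kcal/mol too low.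

Now we look at how the electrons and the bonds stand along the way. One convention for what comes next: by bond order is meant the Wiberg bond order in the IAO basis, by charge the IAO charge, at B3LYP-D3(BJ)/def2-SVP. We note a charge of 0.16 e on S6 at the reactant end of the path, and then a charge of -0.06 e on S6 at the transition state. For the other end of the breaking bond we note a charge of -0.31 e on C4 at the reactant end of the path, and then a charge of -0.20 e on C4 at the transition state. Among the bonds drawn double in the open chain, the transition state has an S6-C7 bond order of 1.53, a C4-C3 bond order of 1.57 and a C5-C9 bond order of 1.47. Among the bonds drawn double in the ring, we read a C3-C5 bond order of 1.33 and a C9-C7 bond order of 1.34. Back at the breaking bond we find an S6-C4 bond order of 0.31. S6-C4 has made 75% of its change in bond order.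

Where on the path, then, does the transition state sit? The blind forecast that the transition state would be central does not hold: the transition state is late.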